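A: In `C[O:3][C:4][CH2:2]F>>C[O:3]/[CH:4]=[CH:2]\F`, H2-C4 has to form and H2-C2 has to break. As drawn, from left to right, this step is a 1,2-shift of hydrogen in a singlet carbene.

B: Walk me through the atoms on the left side.

A: On the left, C4 is the carbene carbon. It is bonded to O3 and to C2, and it carries no hydrogen. C2 carries the fluorine, H2 and a second hydrogen, and O3 carries the methyl group.

B: Now the right side.

A: On the right, C4 carries the former H2 and stays bonded to O3, while C2 carries the fluorine and the second hydrogen. O3-C4 is drawn single on both sides, and the methyl group on O3 is the same on both sides.

B: C2-C4 rises to a double bond in the drawing, so H2 travels from one carbon to its neighbour.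

A: Counting hydrogens, C2 goes from two to one and C4 from none to one. The oxygen and the fluorine stay on their own carbons in the drawing.

B: Set out the conventions for the numbers, then.

A: For all that comes, energies are given in electronic energy at B3LYP-D3(BJ)/def2-SVP in the gas phase, unless something else is named, and a barrier is counted from the minimum at the reactant end of the path. Alongside that, the bond orders are of Wiberg's kind, in the IAO basis.

B: Then let us look at H2 between C2 and C4 on the path.

A: Take the two bonds to H2. 25% into the stretch of the path in which the bonds change, the electronic energy at B3LYP-D3(BJ)/def2-SVP in the gas phase stands at 11.6 kcal/mol above the minimum at the reactant end of the path; H2-C4 is 1.59 Å long (bond order 0.16), H2-C2 is 1.18 Å long (0.74).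

B: Where does the transition state lie?

A: The transition state lies at 49% of the stretch of the path in which the bonds change.

B: What do H2-C4 and H2-C2 look like at that saddle point?

A: 49% into the stretch of the path in which the bonds change, the electronic energy at B3LYP-D3(BJ)/def2-SVP in the gas phase stands at 18.3 kcal/mol above the minimum at the reactant end of the path; H2-C4 is 1.36 Å long (bond order 0.40), H2-C2 is 1.32 Å long (0.48).

B: How far have the forming and breaking bonds changed at the transition state?

A: The two forming and breaking bonds have made 45% of their change in bond order at the transition state, on average: by that measure (under 40% early, over 60% late) it is central; where it lies on the way, in per cent of the stretch, is another measure.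

B: And how high is the transition state?

A: The calculation gives a barrier of 18.3 kcal/mol in electronic energy above the minimum at the reactant end of the path at B3LYP-D3(BJ)/def2-SVP in the gas phase. Beside it stands a barrier of 19.4 kcal/mol in electronic energy above the minimum at the reactant end of the path at ωB97M-V/def2-TZVP//B3LYP-D3(BJ)/def2-SVP in the gas phase.

B: Now the other side of the saddle point, with H2 at C4.

A: Along the path the bonds change in one stage. Look at H2-C2 and H2-C4 once more. 90% into the stretch of the path in which the bonds change, the electronic energy at B3LYP-D3(BJ)/def2-SVP in the gas phase stands at 7.6 kcal/mol below the minimum at the reactant end of the path; H2-C4 is 1.15 Å long (bond order 0.84), H2-C2 is 1.70 Å long (0.08). At 90% of that stretch the path is not yet at its end: the energy there lies 38.6 kcal/mol above the minimum at the product end of the path. The step comes with a -46.2 kcal/mol reaction energy in electronic energy between the minima at the two ends of the path at B3LYP-D3(BJ)/def2-SVP in the gas phase.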